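`O=[S:6]1(=O)[CH2:7][CH:2]=[C:1](c2ncco2)[C@H:4]1c1ccccc1>>O=[S:6]=O.c1ccc(/[CH:4]=[C:1](\c2ncco2)[CH:2]=[CH2:7])cc1`

`N#CC[C:1]1=[CH:2][CH2:7][S:6](=O)(=O)[C@@H:4]1c1ccccc1>>N#CC/[C:1]([CH:2]=[CH2:7])=[CH:4]\c1ccccc1.O=[S:6]=O`

The two reactions shown share their class: either one, taken from left to right as drawn, is a cheletropic loss of sulfur dioxide from a 3-sulfolene to a diene.

One group is swapped between the two starting rings: the oxazol-2-yl member has an oxazole ring on C1, attached through the ring carbon between its oxygen and nitrogen, and the cyanomethyl member has a methylene carbon there, carrying a cyano group. On the left-hand side of each reaction stands one molecule, a five-membered ring of S6, C7, C2, C1 and C4. S6 carries two oxygens and is bonded to C7 and C4. C4 carries a phenyl group and a hydrogen, C7 is a methylene carbon, and C1 and C2 share the ring's double bond. On the right-hand side stand two separate molecules: sulfur dioxide, made up of S6 and its two oxygens, and an open-chain diene with the carbon sequence C7, C2, C1, C4. The C7-S6 and C4-S6 bonds are gone, and the ring with them. C7-C2 rises to a double bond, C1-C4 rises to a double bond, and C2-C1 drops to a single bond. The changed group sits on C1 on both sides, an atom whose bonds change. On the left, C1 lies next to C4, which is bonded to S6. On the right, C1 is an inner carbon of the diene, between C2 and C4.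

One definition serves both members: right-hand side less left-hand side, taken between the separate, relaxed molecules of the two sides; reaction energies are ranked with their signs, the more negative being the lower, and not ranked at 1.0 kcal/mol or less apart; structures are not part of the comparison: reactants and products are the gas-phase ones in both media; only the medium changes; the reaction energies stay electronic and at B3LYP-D3(BJ)/def2-SVP.

For the reaction energy in the gas phase the calculation returns 10.3 kcal/mol for the oxazol-2-yl member and 7.4 kcal/mol for the cyanomethyl member: the cyanomethyl member is lower in reaction energy by 2.9 kcal/mol.

In a conductor-like polarizable continuum model of toluene, 11.8 kcal/mol is computed as the reaction energy of the oxazol-2-yl member, 9.0 kcal/mol as that of the cyanomethyl member: a difference of 2.8 kcal/mol, and the cyanomethyl member lies lower.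

The cyanomethyl member's reaction energy less the oxazol-2-yl member's equals the energy of an exchange on paper, in which the cyanomethyl member's reaction runs forwards and the oxazol-2-yl member's backwards.

The shifts from the gas phase to the conductor-like model of toluene are +1.5 kcal/mol (the oxazol-2-yl member) and +1.6 kcal/mol (the cyanomethyl member): the difference goes from -2.9 kcal/mol to -2.8 kcal/mol, a change of 0.1 kcal/mol.

In this class, where 365 pairs of 285 reactions are counted, 0.2 kcal/mol is the median size of a difference's change, 1.7 kcal/mol that of a reaction energy's shift; in eight pairs out of ten the change is 0.5 kcal/mol or less; of 269 pairs with a lower member in the gas phase, that member is still the lower in the conductor-like model of toluene in 262, the other one in none, and the call is too close in 7; this pair is part of that count.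

Given a further pair from this class, the difference in the gas phase serves as the estimate in the conductor-like model of toluene, to within 0.5 kcal/mol eight times out of ten; of the 269 ranked pairs the ranking survives in 262; the 0.2 kcal/mol of a difference compares with 1.7 kcal/mol for a reaction energy on its own: at least double; the 0.5 kcal/mol reflects how the differences scatter, not how accurate the continuum model is.

The rule, applied to this pair, misses by 0.1 kcal/mol, within the 0.5 kcal/mol allowed; in the gas phase as in the conductor-like model of toluene, the lower reaction energy belongs to the cyanomethyl member.

How often such an estimate holds was counted on some computed cases of the class; for further cases it may hold less often.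

On the same geometries the more reliable ωB97M-V/def2-TZVP gives gas-phase reaction energies of +18.5 kcal/mol for the oxazol-2-yl member and +16.4 kcal/mol for the cyanomethyl member.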